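The bonds at stake in `C[S@H+:8][Si-:7](c1ccco1)c1ccco1>>C[S:8][SiH:7](c1ccco1)c1ccco1` are Si7-H8, which has to be made, and S8-H8, which has to be broken.

The step drawn here, read from left to right, is a shift of a hydrogen from sulfur to silicon in the Lewis adduct of a silylene with a single thiol molecule, the second half of the insertion into the S-H bond, computed in the gas phase.

The starting molecule has its two formal charges on neighbouring atoms, joined by the Si7-S8 bond. Sulfur S8 bears the formal positive charge and has three bonds as drawn: to a methyl group, to the hydrogen H8 and to the silicon Si7. These three partners differ, and the drawing marks S8 as a stereocentre. Si7 bears the formal negative charge and also has three bonds as drawn: one to S8 and one to each of two furan rings. Each of these is a five-membered ring of four carbons and one oxygen, attached through the ring carbon next to the oxygen. Si7 has no hydrogen on it in the starting molecule. No second molecule is drawn on either side of the arrow, and H8 is the one atom that changes partner. In the product, the new Si7-H8 bond gives a neutral silicon with four bonds, and S8 is a neutral sulfur with two bonds, one to the methyl group and one to Si7, with no stereo mark.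

One level throughout, B3LYP-D3(BJ)/def2-SVP, geometries and harmonic frequencies included; 298.15 K, an ideal gas at 1 atm; in this class one molecule passes through the saddle point; each barrier is taken from the reactant at its lowest located minimum.

To the electronic barrier are added the changes in zero-point energy and thermal enthalpy and the entropy term, which is minus the temperature times the change in entropy.

This step's barrier is 18.4 kcal/mol in electronic energy and 16.0 kcal/mol in free energy: a correction of -2.4 kcal/mol.

Taken alone the entropy term amounts to -0.2 kcal/mol; with one molecule, translation is kept and rotation nearly so, and what changes is vibration.

Among 141 steps of this class the correction runs from -2.8 kcal/mol to -1.7 kcal/mol in four cases of five, with -2.2 kcal/mol as its median; the step told here lies inside that range.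

Once 2.2 kcal/mol was taken off, the electronic barrier came within the margin, 0.6 kcal/mol, of the barrier in free energy in at least four of five counted steps; estimate a further step likewise.

The rule's answer for this step is 16.2 kcal/mol, the calculated barrier 16.0 kcal/mol; they part by 0.2 kcal/mol: inside the margin.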